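The forecaster saw the drawn structures, the bonds that change, the level and the medium; it saw no number of the calculation. The reaction as drawn is `CC[N+:8]#[C-:4].CS[c:9]1[n:3][n:7][c:10](SC)[n:2][n:1]1>>CC/[N:8]=[C:4]1\[C@:9]2(SC)[N:3]=[N:7][C@@:10]1(SC)[N:2]=[N:1]2`. The step drawn here, read from left to right, is a [4+1] cycloaddition of an isocyanide to a 1,2,4,5-tetrazine. Partner A is `[C-:4]#[N+:8]CC`, which bears C4 and N8, and partner B is `CS[c:9]1[n:3][n:7][c:10](SC)[n:2][n:1]1`, which bears N1, N2, N3, N7, C9 and C10.

The ring of partner B has six atoms. C9 and C10 stand across it from each other, and each bears a methylthio group. N1 and N2 link C9 to C10 on one side of the ring, N3 and N7 on the other. Partner A is drawn with a triple bond between C4 and N8, with a formal minus charge on C4 and a formal plus charge on N8, and N8 carries the ethyl group. Two bonds form, C4-C9 and C4-C10, so C4 becomes a one-atom bridge between the two ring carbons. The product is bicyclic. N1-N2 and N7-N3 are drawn there as double bonds, and C4-N8 is drawn as the double bond of an exocyclic imine. The four carbon-nitrogen bonds of the ring, C9-N1, C9-N3, N2-C10 and C10-N7, each drop to a single bond. The ethyl group and both methylthio groups stay attached in the drawn product.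

From these structures the forecaster reasoned that the lone pair of C4 would attack a ring carbon of partner B. The four ring nitrogens should lower the empty orbitals of that ring and should open the way for this attack. The methylthio groups on C9 and C10 should push electron density into the ring and should weaken its pull on the lone pair. The forecaster argued that puckering the ring into a boat would cost energy as well. The forecaster judged that these costs would make up the barrier. The forecaster expected one new bond to be clearly shorter than the other at the transition state, with the lone pair of C4 reaching toward one ring carbon while the second ring carbon would still be distant. The forecaster expected a central transition state, since the ring should be partly puckered and neither new bond should be close to its final length.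

The calculation takes over at this point. Unless the sentence names something else, read every energy as electronic energy at ωB97M-V/def2-TZVP on geometries from B3LYP-D3(BJ)/def2-SVP in the gas phase and every barrier as measured from the complex of the two partners. Among the frontier orbitals of the separate partners, the gap from the HOMO of partner B to the LUMO of partner A at B3LYP-D3(BJ)/def2-SVP, 7.0 eV, is larger than the gap from the HOMO of partner A to the LUMO of partner B at B3LYP-D3(BJ)/def2-SVP, 5.2 eV. For the step drawn here the calculation gives a barrier of 26.1 kcal/mol in electronic energy above the complex of the two partners at ωB97M-V/def2-TZVP//B3LYP-D3(BJ)/def2-SVP in the gas phase. The blind forecast of 20.0 kcal/mol for the barrier in electronic energy above the complex of the two partners at ωB97M-V/def2-TZVP//B3LYP-D3(BJ)/def2-SVP in the gas phase turned out 6.1 kcal/mol too low. The energy balance of the step is a reaction energy that comes to 7.3 kcal/mol in electronic energy between the minima at the two ends of the path at ωB97M-V/def2-TZVP//B3LYP-D3(BJ)/def2-SVP in the gas phase. Along the path the bonds change in one stage.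

What are the distances at the saddle point? For the bond to C9, the calculation places a C4-C9 distance of 2.04 Å at the transition state; the forecast of 2.12 Å for C4-C9 turned out 0.08 Å too long, which counts as a hit. The optimised structure has a C4-C10 distance of 1.92 Å, and the forecast of 2.45 Å for C4-C10 turned out 0.53 Å too long. The product end of the path has a C4-C9 distance of 1.57 Å at the product end of the path and a C4-C10 distance of 1.58 Å.

The electronic picture of the saddle point comes next. The charges are IAO charges and the bond orders are of Wiberg's kind, in the IAO basis, at B3LYP-D3(BJ)/def2-SVP. The new bonds show a bond order of 0.37 for C4-C9 at the transition state and a bond order of 0.46 for C4-C10. Within the ring, the nitrogen pairs have a bond order of 1.63 for N1-N2 and a bond order of 1.60 for N7-N3. Around C9 the computed values are a bond order of 1.16 for C9-N1 and a bond order of 1.17 for C9-N3. Around C10 they are a bond order of 1.14 for N2-C10 and a bond order of 1.15 for C10-N7. The bond from C4 to the nitrogen of partner A shows a bond order of 2.47 for C4-N8.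

Charge moves between the partners along the way. The bridging carbon has -0.13 e on C4 at the reactant end of the path and 0.09 e on C4 at the transition state. Partner A has given up 0.24 e of charge at the transition state, and partner B has taken up 0.24 e of charge at the transition state.

How far have the new bonds come? C4-C9 has made 44% of its change in bond order at the transition state, and C4-C10 has made 54% of its change in bond order. On average the two forming bonds stand at 49% of their change in bond order. The same structure has a synchronicity of 0.89 at the transition state. The blind forecast that the transition state would be central holds: this is a central transition state.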